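In `C/[CH:2]=[N:3]/O.C=[C:9](C)[NH2:6]>>C=[C:9](C)[N:3](O)[C@H:2](C)[NH2:6]`, two bonds have to be made, N6-C2 and C9-N3, and one has to be broken, C9-N6. C2-N3 drops to a single bond. Reading the drawing from left to right, the amino nitrogen N6 starts on C9, beside a methyl group and a methylene end, and finishes on C2, which keeps its own methyl group. N3 keeps its hydroxyl group and takes up C9 in exchange. To someone who makes molecules, this looks like two partners swapping places, and the plain question is what the swap costs.

At the saddle point the reacting atoms C2, N3, C9 and N6 form a ring of four atoms. That saddle point and the minima on both sides were optimised at B3LYP-D3(BJ)/def2-SVP, and every other level here is a single point on those geometries. How high does the saddle point lie above the two starting molecules? And how far does that number differ from one level to another?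

What follows is electronic energy at B3LYP-D3(BJ)/def2-SVP in the gas phase wherever nothing else is named, with each barrier counted from the separated molecules. On that footing the calculation gives a 55.8 kcal/mol barrier in electronic energy above the separated molecules at B3LYP-D3(BJ)/def2-SVP in the gas phase.

Take M06-2X/def2-TZVP next. Single-point energies on the same structures give a 57.7 kcal/mol barrier in electronic energy above the separated molecules at M06-2X/def2-TZVP//B3LYP-D3(BJ)/def2-SVP in the gas phase. In electronic energy in the gas phase, the change from B3LYP-D3(BJ)/def2-SVP to M06-2X/def2-TZVP//B3LYP-D3(BJ)/def2-SVP raises the barrier, counted from the separated molecules, by 1.8 kcal/mol.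

The third level is ωB97M-V/def2-TZVP. Here the same structures come out with a 56.6 kcal/mol barrier in electronic energy above the separated molecules at ωB97M-V/def2-TZVP//B3LYP-D3(BJ)/def2-SVP in the gas phase. In electronic energy in the gas phase, the change from B3LYP-D3(BJ)/def2-SVP to ωB97M-V/def2-TZVP//B3LYP-D3(BJ)/def2-SVP moves the barrier, counted from the separated molecules, by 0.8 kcal/mol, which counts as about the same.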